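The bonds to be made and broken stand in the drawing `N#CC/C=[C:8]1/[CH2:4][C:5](=O)[O:6]1>>N#CCC=[C:8]=[O:6].O=[C:5]=[CH2:4]`: C4-C8 and C5-O6 break, and no two atoms that were apart become bonded. The step drawn here, read from left to right, is a [2+2] cycloreversion of a 4-alkylidene beta-lactone to two ketenes. The reactant `N#CC/C=[C:8]1/[CH2:4][C:5](=O)[O:6]1` holds a four-membered ring with one oxygen atom. In that ring, C4 is a methylene carbon bearing two hydrogens, C5 carries a carbonyl oxygen outside the ring, O6 is the ring oxygen, and C8 carries an exocyclic double bond to a carbon that has one hydrogen and a cyanomethyl group. On the product side stand two ketenes. The one drawn as `N#CCC=[C:8]=[O:6]` contains C8 and O6: O6-C8 rises to a double bond, and the cyanomethyl group sits on the terminal carbon of the ketene. The other, `O=[C:5]=[CH2:4]`, contains C4 and C5: C4-C5 rises to a double bond, with C4 as its methylene end. Each reaction energy is taken between the separate, relaxed molecules of the two sides; one set of geometries, optimised at B3LYP-D3(BJ)/def2-SVP, serves both levels; all energies are electronic energies in the gas phase. This step's reaction energy reads 26.6 kcal/mol at B3LYP/def2-SVP and 29.8 kcal/mol at B3LYP-D3(BJ)/def2-SVP: the reaction energy shifts by +3.2 kcal/mol. Over 54 counted steps of this class, shifts run from +3.2 kcal/mol to +5.5 kcal/mol in eight cases of ten, with a median of +3.9 kcal/mol; this step is among those counted and lies at the lower end of that span. Given a further step of the class, the class's rule gives its reaction energy at B3LYP-D3(BJ)/def2-SVP as the one at B3LYP/def2-SVP plus 3.9 kcal/mol, with a margin of 1.6 kcal/mol, as far as that span reaches from the median; that margin is on the change of level alone. Worked on this step, 26.6 kcal/mol plus 3.9 kcal/mol makes 30.5 kcal/mol, against 29.8 kcal/mol at B3LYP-D3(BJ)/def2-SVP; the difference, 0.7 kcal/mol, is inside the margin.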